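What would somebody say who sees only the two drawn molecules? The forecaster reasoned that this is a cycloaddition in which a three-atom unit closes onto a triple bond. The molecules have to be named before anything else: partner A is `[CH2:5]=[N+:9]([O-:6])c1ccccc1`, which bears C5, O6 and N9, and partner B is `[CH:2]#[C:3]OC`, which bears C2 and C3. As drawn, C5 is an unsubstituted methylene carbon doubly bonded to N9, and N9 carries the phenyl group and the formally negative O6. In the other molecule C3 carries the methoxy group and C2 is the terminal carbon of the triple bond. C5-C3 forms and O6-C2 forms, and the product `COC1=CON(c2ccccc2)C1` is a five-membered ring.

The forecaster judged C2 to be the electron-rich end of the triple bond and thought that C3 could carry positive character. It pictured C5 as the electrophilic end of the three-atom unit and O6 as the nucleophilic end. To the forecaster the pairing asked about was therefore the mismatched one, and the barrier should sit above that of the other orientation. The forecaster thought that the phenyl group would help somewhat and that the bare methylene end would keep the approach open, so it expected the process to stay accessible. On the geometry, the forecaster argued that additions of this kind should reach their saddle point with both new bonds still long. It expected the carbon-carbon contact to be the tighter of the two, because C5 should engage the triple bond soonest, and the oxygen-carbon contact should be somewhat longer. The forecaster assumed that two new single bonds bought with one pi bond from each molecule would release much energy, and it concluded that the saddle point should lie near the reactant side.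

What has to be known before any of this can be weighed? To begin with, whether there is one saddle point to speak of at all. In the calculation, the path has a single stage, and the reacting atoms form a ring of five atoms at that saddle point, which has a single imaginary frequency of 378i cm-1.

How long is the carbon-carbon contact there? The optimised structure has C5-C3 at 2.16 Å at the transition state. On this distance, the forecast of 2.20 Å for C5-C3 is 0.04 Å longer than the calculated value and counts as a hit. For scale, the finished ring shows C5-C3 at 1.50 Å at the product end of the path.

And the oxygen-carbon contact? The same structure places O6-C2 at 2.31 Å at the transition state. The forecast of 2.35 Å for O6-C2 is 0.04 Å longer than the calculated value and counts as a hit. The path ends with O6-C2 at 1.37 Å at the product end of the path.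

A distance alone does not say how much bond there is, so a measure of bonding is needed, and its definition comes along: the charges are IAO charges and the bond orders are of Wiberg's kind, in the IAO basis, at B3LYP-D3(BJ)/def2-SVP. By that measure, C5-C3 has covered 32% of the way to its product bond order at the transition state, and O6-C2 has covered 22% of the way to its product bond order. The motion along the imaginary mode can be asked about as well: of the stretching of the two forming bonds in the imaginary mode, C5-C3 makes up 74%. Where does the saddle point stand between the two ends? On average the two forming bonds stand at 27% of their change in bond order at the transition state. Concerning its position, the blind forecast that the transition state would be early holds: the saddle point is early.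

How much energy is set free? An energy needs a convention, stated once: unless something else is named, an energy here is an electronic energy at ωB97M-V/def2-TZVP on geometries from B3LYP-D3(BJ)/def2-SVP in the gas phase, and a barrier is counted from the complex of the two partners. Between the two ends the calculation finds a -52.6 kcal/mol reaction energy in electronic energy between the minima at the two ends of the path at ωB97M-V/def2-TZVP//B3LYP-D3(BJ)/def2-SVP in the gas phase.

How high is the barrier, and how much does the answer depend on the functional? A sceptic wants several functionals on one geometry: with the saddle point and the minima on both sides kept as optimised at B3LYP-D3(BJ)/def2-SVP, the barrier in electronic energy above the complex of the two partners in the gas phase comes to 12.4 kcal/mol at B3LYP-D3(BJ)/def2-SVP, 14.7 kcal/mol at B3LYP/6-31G(d), 12.7 kcal/mol at PBE0-D3(BJ)/def2-TZVP, 14.8 kcal/mol at ωB97X-D/def2-SVP and 15.6 kcal/mol at ωB97M-V/def2-TZVP. As to the height, the blind forecast of 16.5 kcal/mol for the barrier in electronic energy above the complex of the two partners at ωB97M-V/def2-TZVP//B3LYP-D3(BJ)/def2-SVP in the gas phase lies 0.9 kcal/mol over the calculated value and counts as a hit.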